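How close can a forecast made from the drawn structures alone come to the barrier and the bond lengths of this step?

Let us begin with what the forecaster had in front of it. It could see the structures and the bonds that change, and it could see no number of the calculation. Here is the reaction as drawn: `c12ccccn1c(=O)c(C(=O)NCc1ccc(cc1F)F)c[n:4]2.c1c(F)ccc([CH2:3][Br:7])c1>>[n+:4]1(c2n(c(c(c1)C(=O)NCc1ccc(cc1F)F)=O)cccc2)[CH2:3]c1ccc(cc1)F.[Br-:7]`

The step is an SN2 attack on an alkyl halide by a pyridine-type nitrogen.

N4 is a ring nitrogen of the substrate, and C3 is the methylene carbon of the fluorobenzyl bromide that bears Br7. N4-C3 forms and C3-Br7 breaks. The left side shows two neutral molecules, and the right side shows a cation with a positive charge on N4 beside a bromide anion.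

Now follow the forecaster's reasoning. The forecaster reasoned that the ring nitrogen would attack the benzylic carbon from behind and expel bromide in a single concerted substitution. It reasoned that the separation of charge would have to be paid for almost entirely by attraction within the pair. It thought that the benzylic position and the good leaving group should help. The forecaster argued that the ring carbonyl and the neighbouring carboxamide should draw electron density away from N4, which would leave only a moderate nucleophile. The forecaster assumed that contacts between the two partners would be partly given up at the transition state, and that this would raise the barrier. It expected the free energy barrier to stay close to the electronic one. The forecaster pictured a late transition state with the charges largely separated. It expected C3-Br7 to be well stretched and N4-C3 to be fairly advanced but clearly longer than its final value.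

Now we can put those ideas beside the calculation.

The source of the energies and geometries is OrbMol v2, which is a neural network potential.

Counting starts at the complex of both partners, in gas-phase free energy (low modes after Grimme, at 298 K and 1 atm), unless said otherwise.

Take the height first. For the step as drawn, the calculation finds a barrier of 41.1 kcal/mol. The blind forecast of 26.0 kcal/mol for the barrier was 15.1 kcal/mol too low. The barrier rests on a single initial conformer.

Next, look at the transition state itself. GFN2-xTB gave charges and Wiberg bond orders. On charge, the substrate has given up charge at the transition state, and the fluorobenzyl bromide has taken up charge at the saddle point. For the two changing bonds, the computed structure has N4-C3 with a bond order of 0.43 at the saddle and C3-Br7 with a bond order of 0.38.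

That leaves the lengths, one bond at a time. Begin with the bond that breaks. The optimised structures have C3-Br7 of length 1.96 Å in the path's first minimum and C3-Br7 at 2.62 Å in the transition state. The guess of 2.60 Å for C3-Br7 turned out 0.02 Å too short.

Then comes the bond that forms. Here the optimised geometries place N4-C3 at 1.49 Å at the end of the path and N4-C3 at 1.90 Å in the transition structure. The forecast of 2.05 Å for N4-C3 came out 0.15 Å too long. The potential imitates ωB97M-V with def2-TZVPD.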